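`c1ccc([C:7]#[N+:8][CH2-:1])cc1.Fc1ccccc1[C:6]#[CH:2]>>Fc1ccccc1[C:6]1=[CH:2][CH2:1][N:8]=[C:7]1c1ccccc1`

`[CH:7]#[N+:8][CH2-:1].Fc1ccccc1[C:6]#[CH:2]>>Fc1ccccc1[C:6]1=[CH:2][CH2:1][N:8]=[CH:7]1`

The pair shown is made of two reactions of a single class: from left to right as drawn, a 1,3-dipolar cycloaddition of a nitrile ylide to an alkyne each time.

The single change between the two structures is the group on C7: a phenyl group in the phenyl member, a hydrogen atom in the hydrogen member. Each left-hand side holds two molecules. One is the nitrile ylide, a chain of the atoms C7, N8 and C1 with a carbon-nitrogen triple bond, a formal positive charge on N8 and a formal negative charge on the methylene end C1. The other is the alkyne, the same in both members: C2 is its terminal carbon and bears a hydrogen atom, while C6 bears a phenyl ring with a fluorine atom in the ortho position. Each right-hand side is one neutral molecule with a five-membered ring containing one nitrogen atom. Its ring runs C7, N8, C1, C2, C6 and back to C7. In both members, C7-C6 forms and C1-C2 forms. C6-C2 is a triple bond on the left and a double bond on the right, and the carbon-nitrogen triple bond of the ylide is a double bond on the right. The two formal charges are gone. The varied group sits directly on C7 on both sides, and C7 is one of the atoms whose bonds change: at the left it is the end of the ylide chain, at the right a ring carbon between N8 and C6.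

Both reaction energies are defined alike: the difference between the separate, relaxed molecules of the two sides, with the left-hand side subtracted; neither the kind of energy nor the medium changes: each number is an electronic reaction energy in the gas phase; structures are not part of the comparison: reactants and products are those optimised at B3LYP-D3(BJ)/def2-SVP for both levels; lower means further towards the negative; at 1.0 kcal/mol or less apart, two reaction energies are too close to call.

The reaction energies at B3LYP-D3(BJ)/def2-SVP are -91.9 kcal/mol (the phenyl member) and -93.1 kcal/mol (the hydrogen member); the two differ by 1.2 kcal/mol, with the hydrogen member the lower.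

At ωB97M-V/def2-TZVP the phenyl member shows a reaction energy of -95.8 kcal/mol, the hydrogen member one of -95.6 kcal/mol; neither is named as the lower, since 0.2 kcal/mol is too close to call.

Run the hydrogen member's reaction forwards and the phenyl member's backwards, on paper: the energy of that exchange is the hydrogen member's reaction energy less the phenyl member's.

From B3LYP-D3(BJ)/def2-SVP to ωB97M-V/def2-TZVP, -3.9 kcal/mol is the shift of the phenyl member's reaction energy and -2.5 kcal/mol that of the hydrogen member's; the difference between the two changes by 1.4 kcal/mol, from -1.2 kcal/mol to +0.2 kcal/mol.

The count for this class covers 175 pairs built from 187 reactions: signs aside, the median is 2.7 kcal/mol for a reaction energy's shift and 0.3 kcal/mol for a difference's change, and 0.8 kcal/mol bounds the change in eight pairs out of ten; ranking is possible at B3LYP-D3(BJ)/def2-SVP for 99 pairs: at ωB97M-V/def2-TZVP the ranking comes out the same in 86, opposite in none, too close to call in 13; this pair is part of that count.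

For one more pair from the class, the difference at B3LYP-D3(BJ)/def2-SVP serves as the estimate at ωB97M-V/def2-TZVP, to within 0.8 kcal/mol eight times out of ten; in 86 of the 99 ranked pairs the lower member stays the same; single reaction energies are shifted at least twice as much, 2.7 kcal/mol against 0.3 kcal/mol in the median; agreement between the two settings is counted; the accuracy of either level is a separate matter.

For this pair the rule is off by 1.4 kcal/mol, a miss outside the 0.8 kcal/mol that covers eight pairs in ten; the hydrogen member lies lower at B3LYP-D3(BJ)/def2-SVP, while at ωB97M-V/def2-TZVP no lower member can be named.

How often such an estimate holds was counted on some computed cases of the class; for further cases it may hold less often.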